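`C/[N:9]=[N+:5](\C)[N-:7]C(=O)CC#N.N#CC[C:1]#[CH:8]>>C[N:9]1[N:5](C)[N:7](C(=O)CC#N)[C:1](CC#N)=[CH:8]1`

`C/[N:9]=[N+:5](\C)[N-:7]C(=O)CC#N.C[C:1]#[CH:8]>>C[N:9]1[N:5](C)[N:7](C(=O)CC#N)[C:1](C)=[CH:8]1`

The two reactions drawn here belong to one class: read from left to right, each is a 1,3-dipolar cycloaddition of an azimine to an alkyne.

The azimine is the same in the cyanomethyl member and the methyl member: a chain of three nitrogen atoms, N9, N5 and N7. N9 carries a methyl group and is joined to N5 by a double bond. N5 carries a second methyl group and the positive formal charge. N7 carries the negative formal charge and a cyanoacetyl group, bound through its carbonyl carbon. The alkyne is terminal in both members, with a triple bond between C1 and C8 and a hydrogen on C8. Two bonds form in each reaction: N9-C8 joins one end of the nitrogen chain to the terminal alkyne carbon, and N7-C1 joins the other end to the substituted alkyne carbon. N9-N5 drops to a single bond, C8-C1 drops to a double bond, and no bond breaks as drawn. The one group that is changed sits directly on C1, an atom that gains a bond: the cyanomethyl member has a cyanomethyl group there, and the methyl member has a methyl group. Each product is a neutral ring of five atoms, N9, N5, N7, C1 and C8, with a double bond between C1 and C8. Methyl groups stand on N9 and N5, the cyanoacetyl group on N7, a hydrogen on C8, and the changed group on C1.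

A barrier means, for both members, the height above the separated molecules; both levels are asked on one set of geometries, optimised at B3LYP-D3(BJ)/def2-SVP; all barriers here are electronic energies in the gas phase; two barriers that lie 1.0 kcal/mol or less apart count as too close to call. At B3LYP-D3(BJ)/def2-SVP one finds a barrier of 2.0 kcal/mol for the cyanomethyl member and of 5.8 kcal/mol for the methyl member, a gap of 3.8 kcal/mol with the cyanomethyl member as the lower. The barriers at B3LYP-D3(BJ)/def2-TZVP are 7.3 kcal/mol for the cyanomethyl member and 10.8 kcal/mol for the methyl member; the cyanomethyl member's is the lower by 3.5 kcal/mol. Between B3LYP-D3(BJ)/def2-SVP and B3LYP-D3(BJ)/def2-TZVP the two barriers move by +5.3 kcal/mol (the cyanomethyl member) and +5.0 kcal/mol (the methyl member); the gap between the two, counted as the methyl member's barrier less the cyanomethyl member's, changes from +3.8 kcal/mol to +3.5 kcal/mol, by 0.3 kcal/mol. Over 532 counted pairs, made of 359 reactions of this class, by size, the median move is 5.1 kcal/mol for a barrier and 0.6 kcal/mol for a gap, and eight gaps of ten move by 1.4 kcal/mol or less; of the 355 pairs whose gap is called at B3LYP-D3(BJ)/def2-SVP, the order is kept at B3LYP-D3(BJ)/def2-TZVP by 311, turned round by none and too close to call for 44; this pair is among those counted. With a further pair of the class in view, the gap at B3LYP-D3(BJ)/def2-SVP stands for the gap at B3LYP-D3(BJ)/def2-TZVP, give or take 1.4 kcal/mol in eight cases of ten; a barrier by itself moves by 5.1 kcal/mol in the median, at least twice as far as a gap (0.6 kcal/mol); what is counted is how the change of level carries through a pair, not the error of either level. Worked on this pair: a move of 0.3 kcal/mol, within the 1.4 kcal/mol that eight of ten keep; the order of the two holds, with the cyanomethyl member the lower at B3LYP-D3(BJ)/def2-SVP as at B3LYP-D3(BJ)/def2-TZVP.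

How often such an estimate holds was counted on some computed cases of the class; for further cases it may hold less often.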